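How high is the barrier of this step, and how much does the number depend on the level of theory?

The ring of atoms in which the bonds change comes straight out of the reaction, `C[C:8]#[CH:2].C[N:1](C)[C:4](=O)O>>C/[C:8](=[CH:2]/[C:4](=O)O)[N:1](C)C`: at the saddle point, N1, C4, C2 and C8 form a ring of four atoms. Read the two sides with care. On the left, N1 carries two methyl groups and is bonded to C4, the carbon of the acid group, while C8 and C2 are joined by a triple bond, with a methyl group on C8. On the right, C4 is bonded to C2, N1 is bonded to C8, and C8 and C2 are joined by a double bond. So the C4-C2 bond forms, the N1-C8 bond forms and the N1-C4 bond breaks, all in the same step.

The saddle point and the minima on both sides were optimised at B3LYP-D3(BJ)/def2-SVP in the gas phase. The other levels are single points on those geometries. How high is the saddle point at the geometry's own level? What do the other levels give? What follows is electronic energy at B3LYP-D3(BJ)/def2-SVP in the gas phase wherever nothing else is named, with each barrier counted from the separated molecules. On that footing, the calculation gives a 48.8 kcal/mol barrier in electronic energy above the separated molecules at B3LYP-D3(BJ)/def2-SVP in the gas phase. On the same geometries, with the dispersion term removed, the step has a 56.9 kcal/mol barrier in electronic energy above the separated molecules at B3LYP/def2-SVP//B3LYP-D3(BJ)/def2-SVP in the gas phase. A different functional with a different basis set gives a 49.6 kcal/mol barrier in electronic energy above the separated molecules at ωB97M-V/def2-TZVP//B3LYP-D3(BJ)/def2-SVP in the gas phase.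

Now the shifts, taken in the same order. What does the dispersion term do to the climb? At B3LYP-D3(BJ)/def2-SVP, in electronic energy, the D3(BJ) dispersion term lowers the barrier, counted from the separated molecules, by 8.1 kcal/mol. And what separates the last level from the geometry's own? Going from B3LYP-D3(BJ)/def2-SVP to ωB97M-V/def2-TZVP//B3LYP-D3(BJ)/def2-SVP, in electronic energy in the gas phase, moves the barrier, counted from the separated molecules, by 0.8 kcal/mol, which counts as about the same.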